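On seeing `[H]/[N:7]=[C:2](\C)N.C[CH:4]=[N+:8]=[N-:6]>>C[CH:4]1[N:8]=[N:6][NH:7][C:2]1(C)N` the forecaster reasoned that the three-atom chain of the diazo compound would add across the carbon-nitrogen double bond. Partner A is `C[CH:4]=[N+:8]=[N-:6]`, which bears C4, N6 and N8, and partner B is `[H]/[N:7]=[C:2](\C)N`, which bears C2 and N7. In partner B, C2 carries a methyl group and an amino group and is double-bonded to N7, which bears one hydrogen. In partner A, C4 carries a methyl group and one hydrogen and starts the chain C4, N8, N6, with N8 in the middle. C2-C4 and N7-N6 are the two bonds that form. C2-N7 and C4-N8 each drop to a single bond. The drawn product is a five-membered ring of C2, C4, N8, N6 and N7, with the methyl and amino groups both on C2.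

The forecaster reasoned that the amino group on C2 would push electron density toward N7. It reasoned that N7 should be a strong nucleophile and C2 a weak electrophile. It also reasoned that N6 would be the electrophilic end of the dipole and C4 the nucleophilic end. The forecaster concluded that the pairing of N7 with N6 would be the better orbital match. N7-N6 should therefore be the shorter of the two forming bonds at the saddle point, and C2-C4 should remain noticeably long. For the height of the barrier, the forecaster judged an imine to be a poorer partner than an alkene for such a dipole. It reasoned that an electron-rich amidine would pair only moderately well with a nucleophilic diazo compound. The forecaster pictured both forming bonds still distant from their final lengths at the saddle point, and it concluded that the transition state would be central.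

Geometry is the natural place to begin. The path has a single stage, and at its saddle point the calculation finds N7-N6 measuring 2.10 Å at the transition state. The forecast of 2.15 Å for N7-N6 is 0.05 Å longer than the calculated value and counts as a hit. The next question concerns the carbon-carbon contact, where the optimised structure has C2-C4 measuring 2.09 Å. The forecast of 2.45 Å for C2-C4 is 0.36 Å longer than the calculated value. At the other end of the path stand N7-N6 measuring 1.37 Å at the product end of the path and C2-C4 measuring 1.56 Å.

How far has the bonding moved at the saddle point? Charges are IAO charges and bond orders are Wiberg bond orders in the IAO basis, at B3LYP-D3(BJ)/def2-SVP. The two forming bonds appear as N7-N6 with a bond order of 0.38 at the transition state and C2-C4 with a bond order of 0.45. The remaining bonds of the reacting ring appear as N6-N8 with a bond order of 2.31, C2-N7 with a bond order of 1.42 and C4-N8 with a bond order of 1.14. In terms of progress, N7-N6 has covered 33% of the way to its product bond order, and C2-C4 has covered 48% of the way to its product bond order. The two forming bonds have made 41% of their change in bond order on average. On the position of the saddle point along the path, the blind forecast that the transition state would be central holds: the saddle point is central.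

Energy is the remaining question. What follows is electronic energy at ωB97M-V/def2-TZVP on geometries from B3LYP-D3(BJ)/def2-SVP in the gas phase wherever nothing else is named, with each barrier counted from the separated molecules. Reaching the saddle point means deforming both molecules, and the electronic distortion energy of partner B at B3LYP-D3(BJ)/def2-SVP in the gas phase, 15.3 kcal/mol, is smaller than that of partner A, 27.6 kcal/mol. Against these costs stands an electronic interaction energy of -18.8 kcal/mol between the two distorted partners at the transition state at B3LYP-D3(BJ)/def2-SVP in the gas phase. The 27.6 kcal/mol of electronic energy to distort partner A, the 15.3 kcal/mol of electronic energy to distort partner B and the electronic interaction energy of -18.8 kcal/mol between them add up to the barrier of 24.1 kcal/mol in electronic energy above the separated molecules at B3LYP-D3(BJ)/def2-SVP in the gas phase. How high does the barrier come out with the other functionals? Keeping the structures of the saddle point and of the minima on both sides as B3LYP-D3(BJ)/def2-SVP gave them, the barrier in electronic energy above the separated molecules in the gas phase is 24.1 kcal/mol at B3LYP-D3(BJ)/def2-SVP, 29.1 kcal/mol at M06-2X/def2-TZVP and 27.3 kcal/mol at ωB97M-V/def2-TZVP. The blind forecast of 23.0 kcal/mol for the barrier in electronic energy above the separated molecules at ωB97M-V/def2-TZVP//B3LYP-D3(BJ)/def2-SVP in the gas phase lies 4.3 kcal/mol under the calculated value.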